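`C[C:4]1(C)NC(N)[C:5]1=O.[OH2:3]`

Which bonds have to be made and broken between C4, C5, O3 and H3? Take the reaction as drawn: `C[C:4]1(C)NC(N)[C:5]1=O.[OH2:3]>>C[CH:4](C)NC(N)[C:5](=O)[OH:3]`. The bonds that change in this step: a carbon-hydrogen bond forms, a carbon-oxygen bond forms, a carbon-carbon bond breaks and a hydrogen-oxygen bond breaks; the members of its class, steps that start from two molecules, drawn from a public data set and recomputed here, share this pattern. The class takes in which changing bonds share an atom and leaves out all else in a structure; in size the members go up to 10 non-hydrogen atoms.

Now look at the two molecules you start from. What is the ring partner? It is `C[C:4]1(C)NC(N)[C:5]1=O`, a ring of four atoms: C4, the ring nitrogen, a second ring carbon and C5. C4 carries two methyl groups and is bonded to the ring nitrogen, which bears a hydrogen. The second ring carbon stands between that nitrogen and C5, and it bears an amino group and a hydrogen. C5 is a ketone carbon with its carbonyl oxygen. And the other partner? It is water, `[OH2:3]`, with O3 holding H3 and a second hydrogen.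

What happens to the ring? C4-C5 breaks, and the ring opens. What happens to water? O3-H3 breaks, C5-O3 forms and C4-H3 forms. At the saddle point, C4, C5, O3 and H3 form a ring of four atoms. What is new in the product, `C[CH:4](C)NC(N)[C:5](=O)[OH:3]`? You now have an open chain. C5 carries O3 as a hydroxyl oxygen beside its carbonyl oxygen, a carboxylic acid group, and C4 holds the former H3, an isopropyl group on the nitrogen.

Electronic energies in the gas phase, barriers from the separated molecules; both levels on geometries from B3LYP-D3(BJ)/def2-SVP. 47.2 kcal/mol at B3LYP/def2-SVP, 43.0 kcal/mol at B3LYP-D3(BJ)/def2-SVP: this step's barrier moves by -4.2 kcal/mol between the two. Its class, 69 steps computed alike, has a median of -4.2 kcal/mol for that change, with eight of ten from -5.2 kcal/mol to -3.4 kcal/mol: this step lies inside that span. An estimate for a next step of the class computed alike: its barrier at B3LYP/def2-SVP and the class's median on top, 1.0 kcal/mol either way, for the barrier at B3LYP-D3(BJ)/def2-SVP; eight of ten or more of the counted steps bear that out. This step itself: 47.2 kcal/mol at B3LYP/def2-SVP against 43.0 kcal/mol at B3LYP-D3(BJ)/def2-SVP, 4.2 kcal/mol apart; with the median added 43.0 kcal/mol, 0.0 kcal/mol apart: within the allowance. The 69 steps counted include this step. B3LYP-D3(BJ)/def2-SVP puts this step's barrier too low: on the same geometries ωB97M-V/def2-TZVP gives 54.5 kcal/mol.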